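We begin the way the forecaster began, with the structures alone: `COC(=O)[C:3]1=[C:6](c2cccnc2)[N:1](C)[C:5](=[O:10])[C:9]1=[O:8]>>COC(=O)[C:3](/[C:6](c1cccnc1)=[N:1]/C)=[C:9]=[O:8].[C-:5]#[O+:10]`. As drawn, from left to right, this step is a loss of carbon monoxide from a pyrrole-2,3-dione to an imidoylketene. The forecaster thought that the two bonds holding C5 in the ring would be very different.

Let us read the drawing with that thought on the board. The ring on the left has five atoms: N1, C5, C9, C3 and C6. N1 carries a methyl group, C6 a pyridyl ring and C3 the ester group. C5 and C9 are neighbouring carbonyl carbons, with O10 on C5 and O8 on C9. C5 is joined to N1 on one side and to C9 on the other. On the right of the arrow, N1-C5 and C5-C9 break, and C5 leaves with O10 as carbon monoxide. What remains is an open chain. N1-C6 rises to a double bond, C3-C6 drops to a single bond, and C9-C3 rises to a double bond, while C5-O10 rises to a triple bond in the carbon monoxide. C9 is now the central carbon of a ketene, and C6 is an imine carbon.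

Now back to the forecaster's reasoning. The forecaster reasoned that C5-C9 would be the weak bond of the pair, a link between two carbonyl carbons. It argued that this bond should stretch furthest, because breaking it would let C9 take on ketene character with help from the ester group. It reasoned that N1-C5 would be an amide bond reinforced by the lone pair on nitrogen, and that this bond should lengthen less. For the barrier, the forecaster expected carbon monoxide to be a very stable fragment to leave. It also expected considerable biradical-like character to develop at C9, and it judged that this would be the price of the climb. The forecaster assumed that the reaction would be somewhat uphill in electronic energy. It concluded that the transition state should resemble the products and would be late, with the pyridyl and ester groups already conjugated into the emerging imine and ketene.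

So we turn to the geometry, and we start in the ring. The optimised reactant has N1-C5 at 1.40 Å at the reactant end of the path and C5-C9 at 1.56 Å. We move along the path to the saddle point, and here we take one bond at a time. The calculation has N1-C5 at 2.11 Å at the transition state. The forecast of 1.68 Å for N1-C5 is 0.43 Å shorter than the calculated value. The other bond to the leaving carbon comes next, with C5-C9 at 2.26 Å. The forecast of 2.10 Å for C5-C9 is 0.16 Å shorter than the calculated value.

Now the height of the climb. Here energies are given in electronic energy at ωB97M-V/def2-TZVP//B3LYP-D3(BJ)/def2-SVP in the gas phase, unless something else is named, and a barrier is counted from the minimum at the reactant end of the path. Keeping the structures of the saddle point and of the minima on both sides as B3LYP-D3(BJ)/def2-SVP gave them, the barrier in electronic energy above the minimum at the reactant end of the path in the gas phase is 45.2 kcal/mol at B3LYP-D3(BJ)/def2-SVP, 42.6 kcal/mol at B3LYP-D3(BJ)/6-31G(d), 42.3 kcal/mol at M06-2X/def2-TZVP, 51.4 kcal/mol at ωB97X-D/def2-SVP and 42.3 kcal/mol at ωB97M-V/def2-TZVP. The blind forecast of 33.0 kcal/mol for the barrier in electronic energy above the minimum at the reactant end of the path at ωB97M-V/def2-TZVP//B3LYP-D3(BJ)/def2-SVP in the gas phase lies 9.3 kcal/mol under the calculated value. The far end of the path comes with a 26.2 kcal/mol reaction energy in electronic energy between the minima at the two ends of the path at ωB97M-V/def2-TZVP//B3LYP-D3(BJ)/def2-SVP in the gas phase.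

Let us go back to the saddle point and look at the electrons. By bond order is meant the Wiberg bond order in the IAO basis, by charge the IAO charge, at B3LYP-D3(BJ)/def2-SVP. The bond order of N1-C5 at the transition state, 0.30, is larger than that of C5-C9, 0.24. In the chain that stays behind, the calculation has a bond order of 1.71 for N1-C6 at the transition state, a bond order of 1.42 for C9-C3 and a bond order of 1.08 for C3-C6. The two carbonyl groups show a bond order of 2.34 for C5-O10 and a bond order of 2.04 for C9-O8. The leaving carbon carries 0.38 e on C5 at the reactant end of the path and 0.18 e on C5 at the transition state, and the ring nitrogen carries -0.15 e on N1 at the reactant end of the path and -0.22 e on N1 at the transition state.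

How far along the path does this structure stand? N1-C5 has covered 73% of the way to its product bond order, and C5-C9 has covered 72% of the way to its product bond order. On average the two breaking bonds stand at 73% of their change in bond order, with a synchronicity of 0.99 at the transition state. So these bonds are more alike at the saddle point than the forecaster expected. The path has a single stage. The blind forecast that the transition state would be late holds: the transition state is late.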